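`C[C:10]([CH3:3])=[CH:1][C-:7](C)[N+:8]#[C:2]c1cccnc1`

Read the reactant from its methyl end. C10 carries two methyl groups, and one of them is C3, which holds the hydrogen H3. C10 is doubly bonded to C1, a carbon with one hydrogen, and C1 is joined to C7. C7 bears a methyl group and the formal negative charge. Next to it stands N8 with the formal positive charge, and beyond N8 lies the nitrile carbon C2, which carries a pyridine ring and, as drawn, no hydrogen. C3 and C2 stand at the two ends of the chain C3, C10, C1, C7, N8, C2.

The step is drawn as `C[C:10]([CH3:3])=[CH:1][C-:7](C)[N+:8]#[C:2]c1cccnc1>>C[C:10](=[CH2:3])/[CH:1]=[C:7](C)\[N:8]=[CH:2]\c1cccnc1`. The step drawn here, read from left to right, is a [1,6] shift of hydrogen from a methyl group, cis to the dipole on the far carbon of the vinyl group, to the nitrile carbon of a C-vinyl nitrile ylide, giving a 2-azatriene.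

The drawing names the changes. H3-C3 breaks and H3-C2 forms. C3-C10 rises to a double bond, C1-C7 rises to a double bond, C10-C1 drops to a single bond and N8-C2 drops from a triple to a double bond. In the product as drawn, C3 is a methylene end, C10 carries the other methyl group, C7 keeps its methyl group, and C2 holds the former H3 beside the pyridine ring. N8 carries no formal charge there, and neither does C7.

Following the hydrogen along the path takes energies and bond orders. Unless something else is named, barriers are counted from the minimum at the reactant end of the path and given in electronic energy, in the gas phase, at B3LYP-D3(BJ)/def2-SVP. Bond orders are Wiberg bond orders in the IAO basis and charges are IAO charges.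

How far does H3 stand from C2 on the climb? For H3-C2 and H3-C3, at 25% of the stretch of the path in which the bonds change, the electronic energy at B3LYP-D3(BJ)/def2-SVP in the gas phase is 5.2 kcal/mol above the minimum at the reactant end of the path, with H3-C2 at 1.93 Å (bond order 0.08), H3-C3 at 1.12 Å (0.86).

Where does the transition state lie? 63% of the stretch of the path in which the bonds change lies before the transition state.

Is that transition state early, central or late? Early or late is judged here by the bond orders: on average the two forming and breaking bonds have come 43% of their way at the transition state (early under 40%, late over 60%), which makes it central; the place on the way, in per cent of the stretch, is a second measure.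

How high does the transition state stand? The calculation gives a 9.9 kcal/mol barrier at B3LYP-D3(BJ)/def2-SVP in the gas phase, in electronic energy, above the minimum at the reactant end of the path. Beside it stands a 14.1 kcal/mol barrier at ωB97M-V/def2-TZVP//B3LYP-D3(BJ)/def2-SVP in the gas phase, in electronic energy, above the minimum at the reactant end of the path.

Along the path the bonds change in one stage.

At H3, the bonds H3-C2 and H3-C3 come up once more: at 75% of the stretch of the path in which the bonds change, the electronic energy at B3LYP-D3(BJ)/def2-SVP in the gas phase is 4.0 kcal/mol above the minimum at the reactant end of the path, with H3-C2 at 1.17 Å (bond order 0.72), H3-C3 at 1.60 Å (0.20). The point at 75% of that stretch is not the path's end: its energy stands 23.0 kcal/mol above the minimum at the product end of the path. The step as a whole has a -19.0 kcal/mol reaction energy at B3LYP-D3(BJ)/def2-SVP in the gas phase, in electronic energy, between the minima at the two ends of the path.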